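The thought that comes on seeing `CC[C:6](=[O:1])[CH2:4][B:2](OC)OC>>CC[C:6]([O:1][B:2](OC)OC)=[CH2:4]` is of the boron atom B2, bonded to the methylene carbon C4 beside the carbonyl carbon C6, and of the carbonyl oxygen O1 on that same carbon. As drawn, from left to right, this step is a 1,3-shift of boron from carbon to oxygen in an alpha-boryl ketone. Two methoxy groups stand on B2, and an ethyl group stands on C6. The product is drawn with B2 on O1, with the C6-O1 double bond now a single bond, and with a carbon-carbon double bond between C4 and C6.

The forecaster pictured a cyclic transition state containing O1, C6, C4 and B2. It reasoned that the empty p orbital on boron would accept a lone pair from O1. It reasoned that the electrons of the B2-C4 bond would flow at the same time into the new carbon-carbon pi bond. The forecaster argued that the oxygen lone pairs of the methoxy groups would donate into that empty orbital. It concluded that boron should then be a weaker Lewis acid and that the approach of O1 should be less favourable. The barrier should therefore stand above that of a boron atom carrying alkyl groups. The forecaster judged the step feasible because the new boron-oxygen bond should be much stronger than the boron-carbon bond lost. It inferred that this driving force should place the transition state midway between the two ends. There the B2-C4 bond would be stretched beyond its normal length but would remain unsevered. The B2-O1 bond would be substantially formed and still longer than in the product. The forecaster concluded with a figure for the barrier and a figure for each of these two distances.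

The calculation takes up these questions in turn. Energies are given in free energy (low modes after Grimme, 1 atm) at ωB97M-V/def2-TZVP//B3LYP-D3(BJ)/def2-SVP in the gas phase, unless something else is named, and a barrier is counted from the reactant at its lowest located minimum. Across the step as drawn, the calculation places a -10.2 kcal/mol reaction energy in free energy (low modes after Grimme, 1 atm) between the separate, relaxed molecules of the two sides at ωB97M-V/def2-TZVP//B3LYP-D3(BJ)/def2-SVP in the gas phase. The surrounding medium comes next. Going from the gas phase to the SMD (solvation model based on density) continuum model of acetonitrile at B3LYP-D3(BJ)/def2-SVP, in electronic energy, lowers the barrier, counted from the reactant at its lowest located minimum, by 1.1 kcal/mol. For the second medium, going from the gas phase to the SMD (solvation model based on density) continuum model of toluene at B3LYP-D3(BJ)/def2-SVP, in electronic energy, moves the barrier, counted from the reactant at its lowest located minimum, by 0.3 kcal/mol, which counts as about the same. Next comes the height of the climb, given at five levels. Keeping the structures of the saddle point and of the minima on both sides as B3LYP-D3(BJ)/def2-SVP gave them, the barrier in free energy (low modes after Grimme, 1 atm) above the reactant at its lowest located minimum in the gas phase is 28.6 kcal/mol at B3LYP-D3(BJ)/def2-SVP, 30.0 kcal/mol at ωB97X-D/6-311+G(d,p), 27.7 kcal/mol at ωB97X-D/def2-SVP, 28.4 kcal/mol at ωB97X-D/def2-TZVP and 26.1 kcal/mol at ωB97M-V/def2-TZVP. The blind forecast of 24.0 kcal/mol for the barrier in free energy (low modes after Grimme, 1 atm) above the reactant at its lowest located minimum at ωB97M-V/def2-TZVP//B3LYP-D3(BJ)/def2-SVP in the gas phase lies 2.1 kcal/mol under the calculated value.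

The saddle point is the next question, and the carbon-boron bond is the place to open. The optimised structures carry a B2-C4 distance of 1.60 Å at the reactant end of the path and a B2-C4 distance of 1.88 Å at the transition state. The forecast of 2.05 Å for B2-C4 is 0.17 Å longer than the calculated value. The oxygen side has a B2-O1 distance of 1.37 Å at the product end of the path and a B2-O1 distance of 1.59 Å at the transition state. The forecast of 1.75 Å for B2-O1 is 0.16 Å longer than the calculated value.

Charges are IAO charges and bond orders are Wiberg bond orders in the IAO basis, at B3LYP-D3(BJ)/def2-SVP. At the boron centre one finds B2 with a charge of 0.50 e at the reactant end of the path and B2 with a charge of 0.55 e at the transition state. At the carbonyl oxygen one finds O1 with a charge of -0.43 e at the reactant end of the path and O1 with a charge of -0.40 e at the transition state. At the methylene end one finds C4 with a charge of -0.46 e at the reactant end of the path and C4 with a charge of -0.45 e at the transition state.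

Bond orders at the saddle point speak to how far each change has gone. The two bonds to boron carry a bond order of 0.64 for B2-O1 and a bond order of 0.51 for B2-C4. The carbon-carbon and carbon-oxygen bonds carry a bond order of 1.32 for C4-C6 and a bond order of 1.32 for C6-O1. B2-O1 stands at 58% of its change in bond order, and B2-C4 stands at 45% of its change in bond order. On average the two forming and breaking bonds stand at 52% of their change in bond order, with a synchronicity of 0.87 at the transition state. The blind forecast that the transition state would be central holds: the transition state is central.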